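Which bonds have to be made and which broken in `C=CC[N+:5](=[CH2:9])[O-:3].CCO[C:2]#[CH:1]>>C=CC[N:5]1[CH2:9][C:2](OCC)=[CH:1][O:3]1`?

As drawn, from left to right, this step is a 1,3-dipolar cycloaddition of a nitrone to an alkyne. Two bonds have to be made, C9-C2 and O3-C1, and no pair of atoms bonded on the left side comes apart. Take the left side molecule by molecule. The nitrone has a nitrogen, N5, with a formal positive charge; N5 carries an allyl group, a double bond to the methylene carbon C9 and a single bond to O3, which has a formal negative charge. The alkyne is ethoxyethyne: C1 is its terminal carbon and carries one hydrogen, C2 carries the ethoxy group through that group's oxygen, and a triple bond joins C2 and C1. On the right side stands one neutral molecule with a five-membered ring, running N5, C9, C2, C1, O3 and back to N5. The new C9-C2 bond joins the methylene carbon to the ethoxy-bearing carbon, and the new O3-C1 bond joins the oxygen to the hydrogen-bearing carbon. C9-N5 drops to a single bond. C2-C1 drops to a double bond, which lies within the ring.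

All energies are electronic energies in the gas phase; one set of geometries, optimised at B3LYP-D3(BJ)/def2-SVP, serves both levels; each reaction energy is taken between the separate, relaxed molecules of the two sides. This step's reaction energy is -54.2 kcal/mol at B3LYP-D3(BJ)/def2-SVP and -47.2 kcal/mol at B3LYP-D3(BJ)/def2-TZVP: a shift of +7.0 kcal/mol. In this class, with 416 steps counted, the same change of level shifts the reaction energy by +7.6 kcal/mol in the median, by +6.4 kcal/mol to +8.9 kcal/mol in eight of ten; this step is among those counted and lies inside that span. With a further step of this class in hand, add 7.6 kcal/mol to its reaction energy at B3LYP-D3(BJ)/def2-SVP to estimate the one at B3LYP-D3(BJ)/def2-TZVP, with a margin of 1.3 kcal/mol (how far the span above reaches from its median); that margin is on the change of level alone. On this step: -54.2 kcal/mol plus 7.6 kcal/mol gives -46.6 kcal/mol; at B3LYP-D3(BJ)/def2-TZVP the calculation gives -47.2 kcal/mol, a gap of 0.6 kcal/mol, inside the margin.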